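`c1ccc(O[C:8]([CH:4]=[C:9]=[O:1])=[O:5])cc1.FC(F)C[CH:2]=[O:10]`

Two bonds have to be made here, O5-C2 and C9-O10, and the whole change stands on the board as `c1ccc(O[C:8]([CH:4]=[C:9]=[O:1])=[O:5])cc1.FC(F)C[CH:2]=[O:10]>>FC(F)C[C@@H:2]1[O:5][C:8](Oc2ccccc2)=[CH:4][C:9](=[O:1])[O:10]1`. As drawn, from left to right, this step is a [4+2] cycloaddition of an alpha-oxoketene with a carbonyl compound to a 1,3-dioxin-4-one.

Let us read the left-hand molecule from end to end. C9 carries O1 by a double bond and C4 by a double bond, so it is the middle carbon of a ketene unit. C4 bears one hydrogen and links C9 to C8. C8 holds O5 by a double bond and also carries the phenoxy group, which we find unchanged on the right of the arrow. In the other molecule, C2 is an aldehyde carbon: it bears one hydrogen, a double bond to O10, and a methylene group that ends in a difluoromethyl group.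

Now the right-hand side of the board. The product as drawn holds a six-membered ring. We can walk round it by labels: C2, O5, C8, C4, C9, O10, and back to C2. O1 stays outside that ring, on C9.

Beside the two new bonds, the drawing asks for changes of order. C2-O10 drops to a single bond. O5-C8 drops to a single bond. C4-C9 drops to a single bond. C8-C4 rises to a double bond. Nothing in the drawing breaks altogether: each pair of atoms bonded on the left is still bonded on the right.

So the drawing tells us what has to change, and it leaves open where the transition state stands along the path, how high it lies, and how the two ends compare in energy.

We fix our terms now. The level is B3LYP-D3(BJ)/def2-SVP in the gas phase and the energies are given in electronic energy, unless something else is named; a barrier is counted from the complex of the two partners. By bond order is meant the Wiberg bond order in the IAO basis, by charge the IAO charge.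

We put our eye on the pair O5 and C2 and on the pair C9 and O10. 1% into the stretch of the path in which the bonds change, the electronic energy at B3LYP-D3(BJ)/def2-SVP in the gas phase stands at 4.5 kcal/mol above the complex of the two partners; O5-C2 is 2.46 Å long (bond order 0.05), C9-O10 is 2.43 Å long (0.07).

Where does the transition state lie? The transition state lies at 50% of the stretch of the path in which the bonds change. How far have the bond changes come at that saddle point? Judged by how far the bond changes have come, the transition state is early. The path has a single stage.

How high is the barrier? In the calculation the climb comes out as a 6.5 kcal/mol barrier in electronic energy above the complex of the two partners at B3LYP-D3(BJ)/def2-SVP in the gas phase. Right beside it stands a 10.2 kcal/mol barrier in electronic energy above the complex of the two partners at ωB97M-V/def2-TZVP//B3LYP-D3(BJ)/def2-SVP in the gas phase.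

Back at the transition state, we read O5-C2 and C9-O10 again. 50% into the stretch of the path in which the bonds change, the electronic energy at B3LYP-D3(BJ)/def2-SVP in the gas phase stands at 6.5 kcal/mol above the complex of the two partners; O5-C2 is 2.12 Å long (bond order 0.19), C9-O10 is 1.91 Å long (0.33). At 50% of that stretch the path is not yet at its end: the energy there lies 20.8 kcal/mol above the minimum at the product end of the path. Next comes a reaction energy of -14.3 kcal/mol in electronic energy between the minima at the two ends of the path at B3LYP-D3(BJ)/def2-SVP in the gas phase.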